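Good, let us begin at the reactant end of the path, where every bond is still as drawn in the two starting molecules. On one side you have the alkyne `C#CCc1ccc(Cl)cc1`, on the other the boron compound `ClB(Cl)Cl`. Written out with labels, the change is `Clc1ccc(C[C:8]#[CH:4])cc1.Cl[B:1](Cl)[Cl:3]>>Clc1ccc(C/[C:8](=[CH:4]/[Cl:3])[B:1](Cl)Cl)cc1`. As drawn, from left to right, this step is a haloboration of an alkyne, boron and the halogen adding to one side over four centres.

Read the labels with me. C8 is the inner carbon of the triple bond, the one joined to the methylene group that leads to the chlorine-bearing benzene ring. C4 is the terminal carbon, and it keeps its hydrogen. B1 carries three chlorine atoms, and Cl3 is the one that moves. What has to happen? Two bonds form, C8-B1 and C4-Cl3, and one breaks, B1-Cl3. So Cl3 leaves boron for C4, and boron attaches to C8. C8-C4 is drawn triple on the left and double on the right. Two chlorines stay on B1, and the chlorine on the ring plays no part in any drawn change.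

We need two conventions for the walk. The level is B3LYP-D3(BJ)/def2-SVP in the gas phase, the energies are given in electronic energy and a barrier is counted from the complex of the two partners, unless something else is named. The bond orders are of Wiberg's kind, in the IAO basis. The path has a single stage.

Now, what do you want to know about this path? Where does the transition state lie? The transition state comes at 34% of the stretch of the path in which the bonds change. How high does it stand? In the calculation the climb comes out as a 21.5 kcal/mol barrier in electronic energy above the complex of the two partners at B3LYP-D3(BJ)/def2-SVP in the gas phase. Beside it stands a 24.1 kcal/mol barrier in electronic energy above the complex of the two partners at ωB97M-V/def2-TZVP//B3LYP-D3(BJ)/def2-SVP in the gas phase. How far have the bonds come there, by bond order? The three forming and breaking bonds have made 41% of their change in bond order at the transition state, on average: by that measure (under 40% early, over 60% late) it is central; where it lies on the way, in per cent of the stretch, is another measure.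

Do C8-B1 and C4-Cl3 change together, or one after the other? Along the path C8-B1 changes before C4-Cl3. And what about B1-Cl3 beside C8-B1? Along the path B1-Cl3 lags behind C8-B1. And C4-Cl3 beside B1-Cl3, the two bonds at Cl3? Along the path C4-Cl3 and B1-Cl3 change together.

Now we walk on beyond the transition state. Look at the three bonds C8-B1, C4-Cl3 and B1-Cl3. The point at 51% of the stretch of the path in which the bonds change has an electronic energy at B3LYP-D3(BJ)/def2-SVP in the gas phase of 15.1 kcal/mol above the complex of the two partners, with 1.59 Å for C8-B1 (bond order 0.84), 2.09 Å for C4-Cl3 (0.71), 2.10 Å for B1-Cl3 (0.56). Now look again at Cl3 and its bonds to B1 and C4. The point at 99% of that stretch has an energy of -9.2 kcal/mol, with 1.56 Å for C8-B1 (bond order 0.95), 1.77 Å for C4-Cl3 (1.01), 2.81 Å for B1-Cl3 (0.07). From the point at 99% of that stretch the energy has 3.7 kcal/mol yet to fall to the minimum at the product end of the path. The calculation gives a -12.9 kcal/mol reaction energy in electronic energy between the minima at the two ends of the path at B3LYP-D3(BJ)/def2-SVP in the gas phase.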